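The step as drawn is `O([C@H]1[C@H](O)[C@H]([C@H](O)[C@@H](CO)O1)O)[C@@H]1OC=C([C@@H](CC(O)=O)[C@]1(O)[CH2:8])C(OC)=O.C(#N)[CH:7]=[CH2:2]>>O1[C@H]([C@@H]([C@@H](O)[C@H](O)[C@H]1CO)O)O[C@H]1[C@@]([CH2:8][CH2:2][CH:7]C#N)([C@H](CC(=O)O)C(C(OC)=O)=CO1)O`. What can be read off this drawing, and what can't? In the substrate, C8 is a methylene carbon with an unpaired electron. It sits on a ring carbon that also bears a hydroxyl group. The neighbours of that ring carbon are a carbon linked through oxygen to a sugar ring and a carbon bearing the acetic acid side chain. In the acrylonitrile, C2 is the unsubstituted methylene end of the double bond, and C7 carries the cyano group.

What happens here is an addition of a carbon radical to an alkene bearing an acceptor group.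

The bookkeeping is plain: C8-C2 forms, C2-C7 becomes single, and the product has its unpaired electron on C7, next to the cyano group. The drawing is silent on the rest. How close do C8 and C2 come at the saddle point, and how much has the double bond stretched there? A baseline is needed for the second question, and the computation returns C2-C7 measuring 1.33 Å at the start of the path. The optimised saddle geometry has C8-C2 measuring 2.30 Å at the transition state and C2-C7 at 1.35 Å at the transition state. What do the two bonds look like in the product? The computed structure has a C8-C2 length of 1.53 Å at the end of the path and C2-C7 at 1.49 Å at the product end.

Geometry says nothing about cost, so energies have to be asked for separately. What follows uses the setting: gas-phase free energy (low modes after Grimme, 1 atm and 298 K), with barriers counted from the partners' complex. The source of the coordinates and energies is the neural network potential OrbMol v2. How high is the climb? The acrylonitrile and the substrate face a 9.1 kcal/mol barrier. And what is the balance of the step? The calculation arrives at a reaction energy that comes to -30.3 kcal/mol between the minima at either end. Just one starting arrangement and conformer of the partners was followed. The potential approximates ωB97M-V with def2-TZVPD.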